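How high is the barrier of this step, and what does its transition state look like?

Let us begin with a forecaster who saw the structures, the bonds that change, the level and the medium, and who saw no number of the calculation. Here is the step as drawn: `CN1[CH2:1][C:6](c2ccc([N+](=O)[O-])cc2)=[C:8](C)[CH2:9]1>>Cn1[cH:1][c:6](-c2ccc([N+](=O)[O-])cc2)[c:8](C)[cH:9]1.[H][H]`. The step drawn here, read from left to right, is a loss of dihydrogen from a five-membered ring (a 1,4-elimination across the ring).

Read the reactant atom by atom. The ring has five members: the nitrogen with its methyl group, then C1, C6, C8 and C9. C1 and C9 are both bonded to the nitrogen. H1 sits on C1 and H9 sits on C9. C6 carries the nitrophenyl ring, C8 carries a methyl group, and a double bond joins C6 to C8. As drawn, H1-H9 forms, while H1-C1 and C9-H9 break. C6-C8 drops to a single bond, C1-C6 rises to a double bond, and C8-C9 rises to a double bond.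

The forecaster reasoned that two carbon-hydrogen bonds would have to break at once. It reasoned that the new bond would have to form between two hydrogens starting far apart. The forecaster thought that gaining an aromatic ring would lower the cost somewhat. It expected the nitrophenyl ring on C6 to trim the barrier slightly, and it judged the methyl groups roughly neutral. It reasoned its way from these costs to one figure for the barrier. The forecaster reasoned that C1 and C9 carried no group that would polarise the transfer strongly, so both carbon-hydrogen bonds should stretch to a similar extent. It expected a central transition state, with H1-H9 substantially formed and still elongated. It guessed a length for H1-H9 and a length for C9-H9 at that point.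

Now let us turn to the calculation and take one question at a time. The saddle point has a single imaginary frequency of 1631i cm-1, and the path runs in one stage.

Start with the geometry. The optimised reactant has H1-C1 at 1.12 Å at the reactant end of the path and C9-H9 at 1.12 Å. At the saddle point the calculation places H1-C1 at 1.49 Å at the transition state. The second carbon shows C9-H9 at 1.52 Å, and the forecast of 1.50 Å for C9-H9 is 0.02 Å shorter than the calculated value and counts as a hit. H1-C1 at the transition state, 1.49 Å, and C9-H9, 1.52 Å, are about the same.

What about the new bond? The dihydrogen molecule ends with H1-H9 at 0.76 Å at the product end of the path. The saddle point has H1-H9 at 1.11 Å at the transition state, and the forecast of 0.95 Å for H1-H9 is 0.16 Å shorter than the calculated value.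

Next comes the energy. The level is ωB97M-V/def2-TZVP//B3LYP-D3(BJ)/def2-SVP in the gas phase and the energies are given in electronic energy, unless something else is named; a barrier is counted from the minimum at the reactant end of the path. The step as a whole comes to a 5.7 kcal/mol reaction energy in electronic energy between the minima at the two ends of the path at ωB97M-V/def2-TZVP//B3LYP-D3(BJ)/def2-SVP in the gas phase. For the climb, on the geometries optimised at B3LYP-D3(BJ)/def2-SVP, the saddle point's and those of the minima on both sides, the barrier in electronic energy above the minimum at the reactant end of the path in the gas phase comes to 45.3 kcal/mol at B3LYP-D3(BJ)/def2-SVP, 49.6 kcal/mol at B3LYP/6-31G(d), 46.2 kcal/mol at B3LYP-D3(BJ)/def2-TZVP, 49.1 kcal/mol at M06-2X/6-311+G(d,p) and 47.9 kcal/mol at ωB97M-V/def2-TZVP. The blind forecast of 42.0 kcal/mol for the barrier in electronic energy above the minimum at the reactant end of the path at ωB97M-V/def2-TZVP//B3LYP-D3(BJ)/def2-SVP in the gas phase lies 5.9 kcal/mol under the calculated value.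

That leaves the look of the transition state, and for this we need one more convention: the charges are IAO charges and the bond orders are of Wiberg's kind, in the IAO basis, at B3LYP-D3(BJ)/def2-SVP. The bonds to hydrogen show a bond order of 0.49 for H1-C1 at the transition state, a bond order of 0.47 for C9-H9 and a bond order of 0.40 for H1-H9. Inside the ring the calculation has a bond order of 1.16 for C1-C6, a bond order of 1.20 for C8-C9 and a bond order of 1.54 for C6-C8.

The charges are worth a look as well. The reactant has a charge of 0.09 e on H1 at the reactant end of the path and a charge of -0.13 e on C1. The saddle point has a charge of -0.02 e on H1 at the transition state and a charge of -0.09 e on C1.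

How far has each bond come? H1-C1 has made 47% of its change in bond order, and C9-H9 has made 49% of its change in bond order. H1-H9 has made 40% of its change in bond order. Along the path C9-H9 and H1-C1 change together, and at the transition state, C9-H9 and H1-C1 are about equally far along. The structure has a synchronicity of 0.94 at the transition state. The three forming and breaking bonds have made 45% of their change in bond order on average at the transition state, and the blind forecast that the transition state would be central holds: this is a central transition state.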